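A forecaster working on this step could see the structures, the bonds that change, the level and the medium. It could see no number of the calculation. The step as drawn is `[CH:2]#[N+:3][CH2-:7].C[C:4](C1OCCO1)=[CH2:1]>>C[C@:4]1(C2OCCO2)[CH:2]=[N:3][CH2:7][CH2:1]1`. As drawn, from left to right, this step is a 1,3-dipolar cycloaddition of a nitrile ylide to an alkene. Partner A is `[CH:2]#[N+:3][CH2-:7]`, which bears C2, N3 and C7, and partner B is `[CH2:1]=[C:4](C)C1OCCO1`, which bears C1 and C4. In partner A, C2 is a terminal carbon joined to N3 by a triple bond, N3 carries the formal positive charge and C7 carries the formal negative charge. In partner B, C1 is a terminal methylene carbon joined to C4 by a double bond, and C4 also carries a methyl group and an acetal ring. C2-C4 and C7-C1 form, and C4-C1 drops to a single bond. In the product C4 is bonded to four carbons, and C2 and N3 are joined by a double bond. The new ring of the product has five members.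

The forecaster reasoned that partner A would be a very reactive dipole. Its filled frontier orbital should act on the empty orbital of partner B, and that pairing should carry the reaction. The forecaster judged that the methyl group and the acetal ring on C4 would add to the barrier, and that the reactivity of the dipole would hold it down. From these points the forecaster inferred one value for the barrier. The forecaster expected C7-C1 to be the shorter forming bond at the transition state, since it would join the supposed nucleophilic end of the dipole to the open terminal carbon (a premise that is probably mistaken, as the nucleophilic end of this nitrile ylide is usually held to be C2, not C7). C2-C4 should stay the longer one, since C4 would become the substituted centre and the nitrile carbon would bend away from a straight line only at a later point. Both lengths should still lie well above those of finished bonds, so the forecaster concluded that the transition state would be early.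

The height of the climb is the next question, and unless something else is named, barriers are counted from the separated molecules and given in electronic energy, in the gas phase, at ωB97M-V/def2-TZVP//B3LYP-D3(BJ)/def2-SVP. One set of structures, the saddle point and the minima on both sides as optimised at B3LYP-D3(BJ)/def2-SVP, gives a barrier in electronic energy above the separated molecules in the gas phase of 4.9 kcal/mol at B3LYP-D3(BJ)/def2-SVP, 3.9 kcal/mol at B3LYP-D3(BJ)/6-31G(d), 7.9 kcal/mol at M06-2X/def2-TZVP, 5.6 kcal/mol at PBE0-D3(BJ)/def2-TZVP and 7.7 kcal/mol at ωB97M-V/def2-TZVP. The blind forecast of 8.0 kcal/mol for the barrier in electronic energy above the separated molecules at ωB97M-V/def2-TZVP//B3LYP-D3(BJ)/def2-SVP in the gas phase lies 0.3 kcal/mol over the calculated value and counts as a hit. The climb leads over a saddle point with a single imaginary frequency of 349i cm-1. The path has a single stage. Across the whole step the calculation has a -77.1 kcal/mol reaction energy between the separate, relaxed molecules of the two sides, in electronic energy at ωB97M-V/def2-TZVP//B3LYP-D3(BJ)/def2-SVP in the gas phase.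

Turning to the geometry, the optimised structure has a C2-C4 distance of 2.41 Å at the transition state. The forecast of 2.65 Å for C2-C4 is 0.24 Å longer than the calculated value. The other new bond has a C7-C1 distance of 2.52 Å. The forecast of 2.25 Å for C7-C1 is 0.27 Å shorter than the calculated value. C2-C4 at the transition state, 2.41 Å, is shorter than C7-C1, 2.52 Å. The forecast that C7-C1 would be the shorter forming bond does not hold. The closed ring has a C2-C4 distance of 1.53 Å at the product end of the path and a C7-C1 distance of 1.55 Å.

Reaching the saddle point has a price in shape: the electronic distortion energy of partner A at B3LYP-D3(BJ)/def2-SVP in the gas phase, 10.4 kcal/mol, is larger than that of partner B, 5.4 kcal/mol. Against this stands an electronic interaction energy of -10.8 kcal/mol between the two distorted partners at the transition state at B3LYP-D3(BJ)/def2-SVP in the gas phase. The orbital energies of the two partners can be set side by side. Partner A has the HOMO of partner A at -5.8 eV at B3LYP-D3(BJ)/def2-SVP and the LUMO of partner A at -0.5 eV at B3LYP-D3(BJ)/def2-SVP. Partner B has the HOMO of partner B at -7.0 eV at B3LYP-D3(BJ)/def2-SVP and the LUMO of partner B at 0.1 eV at B3LYP-D3(BJ)/def2-SVP. These levels give one comparison: the gap from the HOMO of partner A to the LUMO of partner B at B3LYP-D3(BJ)/def2-SVP, 5.9 eV, is smaller than the gap from the HOMO of partner B to the LUMO of partner A at B3LYP-D3(BJ)/def2-SVP, 6.6 eV.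

Bond orders and charges come next, and by bond order is meant the Wiberg bond order in the IAO basis, by charge the IAO charge, at B3LYP-D3(BJ)/def2-SVP. Partner A has given up 0.10 e of charge at the transition state, and partner B has taken up 0.10 e of charge at the transition state. On partner A the calculation has C2 with a charge of -0.21 e at the reactant end of the path and C2 with a charge of -0.10 e at the transition state. Its other end shows C7 with a charge of -0.28 e at the reactant end of the path and C7 with a charge of -0.24 e at the transition state. On partner B the methylene end has C1 with a charge of -0.30 e at the reactant end of the path and C1 with a charge of -0.32 e at the transition state. The substituted end has C4 with a charge of 0.02 e at the reactant end of the path and C4 with a charge of 0.01 e at the transition state.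

The two forming bonds carry a bond order of 0.21 for C2-C4 and a bond order of 0.24 for C7-C1. Among the bonds already present, the saddle point has a bond order of 1.66 for C4-C1 and a bond order of 1.45 for N3-C7. In the motion across the saddle point, C2-C4 makes up 48% of the stretching of the two forming bonds in the imaginary mode, and C7-C1 makes up 52% of the stretching of the two forming bonds in the imaginary mode. The structure also has a synchronicity of 0.97 at the transition state. C7-C1 and C2-C4 are about equally far along at the transition state, and along the path C7-C1 and C2-C4 change together. C2-C4 stands at 22% of its change in bond order at the transition state, and C7-C1 stands at 24% of its change in bond order. On average the two forming bonds stand at 23% of their change in bond order. The blind forecast that the transition state would be early holds: the transition state is early.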